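Notes to self on the ring closure of `C[C:1](C)=[CH:7]/[CH:5]=[CH:4]/O`. Start with what sits on the reacting atoms. C1 carries two methyl groups and is double-bonded to C7. C4 carries the hydroxyl group and one hydrogen, and is double-bonded to C5. C7 and C5 are joined by the single bond in the middle of the chain. The four carbons C1, C7, C5, C4 make up the whole reacting skeleton, and the transition state is a ring of four atoms.

The bond changes can be read straight off the drawing. C1-C4 forms, and that closes the ring. C1-C7 drops to a single bond. C7-C5 rises to a double bond. C4-C5 drops to a single bond. The full equation for path 1 is `C[C:1](C)=[CH:7]/[CH:5]=[CH:4]/O>>C[C:1]1(C)[CH:7]=[CH:5][C@H:4]1O`.

Where is the fork? Both paths change the same four bonds. Path 1 ends at `C[C:1]1(C)[CH:7]=[CH:5][C@H:4]1O`, where C4 is written with a definite configuration. Path 2 ends at `C[C:1]1(C)[CH:7]=[CH:5][CH:4]1O`, where C4 is written with no configuration at all. That is the only thing the drawings tell apart. There is no real fork: the two paths are one and the same reaction, which gives both enantiomers, and any gap between their numbers comes only from the shapes of the structures computed, not from the hand or stereo mark drawn.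

What would one expect from the structures alone? The forecaster reasoned that the two methyl groups on the substituted end are identical and that this carbon therefore could not be a stereocentre. It reasoned that the hydroxyl-bearing carbon would then be the only stereogenic atom of the product. The forecaster argued that the two configurations there would be mirror images, and that the transition states leading to them would be mirror images too. A gas-phase energy should give no way to tell such a pair apart. The forecaster concluded that both paths would run over the same saddle point, with any residual gap expected to come only from the orientation of the hydroxyl hydrogen or from a slightly different located saddle point.

Now the transition states. A convention for later: the bond orders are of Wiberg's kind, in the IAO basis and the charges are IAO charges, at B3LYP-D3(BJ)/def2-SVP. For where the saddle point sits along the path, the transition state is central in both paths. Setting the two saddle points side by side, the calculation finds that the two paths are about the same in the share of its change in bond order that C1-C4 has made, the charge on C1 and the charge on C4, all at the transition state.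

Next the energies, with the convention noted once: barriers are counted from the minimum at the reactant end of the path; unless something else is named they are given in electronic energy, in the gas phase, at ωB97M-V/def2-TZVP//B3LYP-D3(BJ)/def2-SVP. The calculation finds that the barrier in electronic energy above the minimum at the reactant end of the path at ωB97M-V/def2-TZVP//B3LYP-D3(BJ)/def2-SVP in the gas phase of path 2 and that of path 1 lie 0.0 kcal/mol apart, which counts as about the same. At the geometry's own level the calculation gives a barrier on path 1 of 40.0 kcal/mol in electronic energy above the minimum at the reactant end of the path at B3LYP-D3(BJ)/def2-SVP in the gas phase. The calculation shows a barrier on path 2 of 40.0 kcal/mol in electronic energy above the minimum at the reactant end of the path at B3LYP-D3(BJ)/def2-SVP in the gas phase.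

What about the product side? By the calculation, the reaction energy in electronic energy between the minima at the two ends of the path at ωB97M-V/def2-TZVP//B3LYP-D3(BJ)/def2-SVP in the gas phase on path 1, 9.6 kcal/mol, and that on path 2, 9.6 kcal/mol, are about the same.

A warning for later use, before the verdict: the levels tried do not all name the same winner, and only one in two of them does. The verdict below goes by ωB97M-V/def2-TZVP. Verdict: path 2 and path 1 lie too close to name a winner, and since they are the same reaction, there is no choice between products to make.

On the forecast: the blind forecast that the two barriers would come out about the same holds: the barrier in electronic energy above the minimum at the reactant end of the path at ωB97M-V/def2-TZVP//B3LYP-D3(BJ)/def2-SVP in the gas phase on path 1, 39.6 kcal/mol, and that on path 2, 39.6 kcal/mol, are about the same.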